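In the borane `FC(F)O[BH:1]OC(F)F`, boron B1 carries three substituents: the hydrogen H1 and two difluoromethoxy groups, each bound to B1 through its oxygen atom. Each of these groups holds two fluorine atoms and one hydrogen atom on its carbon. The partner is acetylene, `[CH:6]#[CH:8]`, in which the triple bond joins C6 and C8 and each of these carbons carries one hydrogen atom and no other group. Apart from their labels, C6 and C8 are equivalent as drawn. The step as drawn is `[CH:6]#[CH:8].FC(F)O[BH:1]OC(F)F>>FC(F)O[B:1](OC(F)F)[CH:6]=[CH2:8]`. As drawn, from left to right, this step is a hydroboration of an alkyne by a free monomeric borane, boron and hydrogen adding to one side over four centres. Two bonds form and one breaks. The new C6-B1 bond joins boron to one alkyne carbon, the new C8-H1 bond places the boron-bound hydrogen on the other carbon, and the B1-H1 bond breaks. The C6-C8 triple bond becomes a double bond. In the product `FC(F)O[B:1](OC(F)F)[CH:6]=[CH2:8]`, C6 bears boron and one hydrogen atom, and C8 is a methylene end that includes H1. Electronic energies in the gas phase, barriers from the separated molecules; both levels on geometries from B3LYP-D3(BJ)/def2-SVP. At B3LYP-D3(BJ)/def2-SVP this step's barrier is 18.4 kcal/mol, at B3LYP-D3(BJ)/def2-TZVP 24.4 kcal/mol: a move by +6.0 kcal/mol. Computed alike, 126 steps of its class show a median move of +4.9 kcal/mol; between +3.5 kcal/mol and +6.2 kcal/mol fall eight of ten moves: this step lies inside that span. On a next step computed alike the B3LYP-D3(BJ)/def2-SVP barrier and the class's median together estimate the barrier that B3LYP-D3(BJ)/def2-TZVP would give, allowance 1.4 kcal/mol: the sum lay that near in eight of ten or more of the steps counted. This step's own barriers, 18.4 kcal/mol at B3LYP-D3(BJ)/def2-SVP and 24.4 kcal/mol at B3LYP-D3(BJ)/def2-TZVP, differ by 6.0 kcal/mol; once the median is added the distance is 1.1 kcal/mol (the sum: 23.3 kcal/mol): within the allowance. This step is one of the 126 steps counted.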